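The forecaster could see the drawn structures, the list of bonds that change, and the name of the method. It could see no energy, no distance and no bond order. What lay before it was `N[C@H:3]1[CH2:1][O:9][C:5]1=O`, a ring of four atoms made up of C1, C3, C5 and O9. C3 carries the amino group, C5 carries the carbonyl oxygen, and C1 is the methylene carbon next to the ring oxygen O9. The labelled reaction is `N[C@@H:3]1[C:5](=O)[O:9][CH2:1]1>>N[CH:3]=[CH2:1].O=[C:5]=[O:9]`. C3-C5 breaks and C1-O9 breaks. The ring falls into two pieces, the enamine `[CH2:1]=[CH:3]N` and carbon dioxide `O=[C:5]=[O:9]`. C3-C1 rises to a double bond, and O9-C5 rises to a double bond as well.

From that picture the forecaster reasoned toward a barrier. It thought that opening such a ring should be demanding, since four electrons would have to reorganise within a ring whose bonds are all intact. The forecaster argued that the lone pair of the amino group could push electron density toward the new carbon-carbon double bond and toward C5. It expected this push to help the bond between C3 and C5 to lengthen. It also expected the push to spread out any positive character that might build at C1 as the carbon-oxygen bond stretches, but in fact the push cannot do so through a saturated C3, and reaches C1 only to the extent that the new double bond has formed. The forecaster concluded that the climb should be eased by the amino group and should still be a hard one.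

Next came the geometry of the transition state. The forecaster judged the carbon-oxygen bond to be the weaker and the more polar of the two breaking bonds, and it expected that bond to be the more stretched one. The carbon-carbon bond, in the forecaster's view, would be stretched somewhat less despite the help from nitrogen. The forecaster pictured both bonds as partly broken and the new double bond as only partly made. It therefore guessed that the transition state would sit in the middle of the path.

Now to what the calculation gives, starting with the geometry of the ring. In the starting lactone it finds a C3-C5 distance of 1.55 Å at the reactant end of the path and a C1-O9 distance of 1.46 Å. At the saddle point the calculation gives 1.79 Å for C3-C5 and 2.08 Å for C1-O9 at the transition state, and the reacting atoms still form a ring of four atoms there. The saddle point has a single imaginary frequency of 904i cm-1. According to the calculation, along the path the bonds change in one stage.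

Distances tell only part of how much bonding is left. A word on terms: by bond order is meant the Wiberg bond order in the IAO basis, by charge the IAO charge, at B3LYP-D3(BJ)/def2-SVP. The calculation finds that C3-C5 stands at 40% of its change in bond order at the transition state, and that C1-O9 stands at 71% of its change in bond order. For the pair as a whole, on average the two breaking bonds stand at 55% of their change in bond order. The two bonds that gain bonding show up in the calculation as C3-C1 with a bond order of 1.24 and O9-C5 with a bond order of 1.45. The ring oxygen carries a charge of -0.36 e on O9 at the reactant end of the path and a charge of -0.49 e on O9 at the transition state.

That leaves the height of the climb. On conventions, what follows is electronic energy at ωB97M-V/def2-TZVP on geometries from B3LYP-D3(BJ)/def2-SVP in the gas phase wherever nothing else is named, with each barrier counted from the minimum at the reactant end of the path. For this ring opening the calculation gives a barrier of 45.4 kcal/mol in electronic energy above the minimum at the reactant end of the path at ωB97M-V/def2-TZVP//B3LYP-D3(BJ)/def2-SVP in the gas phase. For the step from lactone to the two fragments it gives a reaction energy of -18.5 kcal/mol in electronic energy between the minima at the two ends of the path at ωB97M-V/def2-TZVP//B3LYP-D3(BJ)/def2-SVP in the gas phase.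

The guesses can now be taken one at a time. On the height of the climb, the blind forecast of 42.0 kcal/mol for the barrier in electronic energy above the minimum at the reactant end of the path at ωB97M-V/def2-TZVP//B3LYP-D3(BJ)/def2-SVP in the gas phase came out 3.4 kcal/mol too low. On the carbon-carbon bond of the ring, the blind forecast of 1.95 Å for C3-C5 at the transition state came out 0.16 Å too long. On the carbon-oxygen bond, the forecast of 2.05 Å for C1-O9 came out 0.03 Å too short, which counts as a hit. On where the saddle point sits along the path, the blind forecast that the transition state would be central holds: this is a central transition state.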